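The reaction `CC(C)/[CH:6]=[CH:3]/[CH2:2][O:1][C:4](C(Cl)(Cl)Cl)=[NH:9]>>CC(C)[C@@H:6]([CH:3]=[CH2:2])[NH:9][C:4](C(Cl)(Cl)Cl)=[O:1]` starts from a molecule in which C6 carries an isopropyl group and one hydrogen and is joined by a double bond to C3, while the methylene carbon C2 links C3 to O1. On the other side of O1 stands C4, which bears the trichloromethyl group and a double bond to N9, and N9 carries one hydrogen. As drawn, from left to right, this step is a [3,3]-sigmatropic rearrangement of an allylic imidate to an amide (the Overman type). In the drawn product, N9-C6 forms and O1-C2 breaks. C4-O1 and C2-C3 each rise to a double bond, and N9-C4 and C3-C6 each drop to a single bond. C6 now holds the isopropyl group, N9 and C3, and C4 has become the carbonyl carbon of an amide. At the saddle point the reacting atoms O1, C2, C3, C6, N9 and C4 form a ring of six atoms, a chair. That saddle point and the minima on both sides were optimised at B3LYP-D3(BJ)/def2-SVP, and every other level here is a single point on those geometries. How high is the barrier at the level of the optimisation? What do the other levels give for this same saddle point, and how far does each barrier lie from that value? Energies are given in electronic energy at B3LYP-D3(BJ)/def2-SVP in the gas phase and a barrier is counted from the reactant at its lowest located minimum, unless something else is named. The calculation gives a barrier of 27.5 kcal/mol at B3LYP-D3(BJ)/def2-SVP in the gas phase, in electronic energy, above the reactant at its lowest located minimum. Over the whole step it yields a -21.8 kcal/mol reaction energy at B3LYP-D3(BJ)/def2-SVP in the gas phase, in electronic energy, between the reactant and the product, each at its lowest located minimum.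

The next level keeps the basis set and changes the functional: PBE0-D3(BJ)/def2-SVP. Its single point on the same structures gives a barrier of 31.3 kcal/mol at PBE0-D3(BJ)/def2-SVP//B3LYP-D3(BJ)/def2-SVP in the gas phase, in electronic energy, above the reactant at its lowest located minimum. For the whole step this single point yields a -22.6 kcal/mol reaction energy at PBE0-D3(BJ)/def2-SVP//B3LYP-D3(BJ)/def2-SVP in the gas phase, in electronic energy, between the reactant and the product, each at its lowest located minimum. From B3LYP-D3(BJ)/def2-SVP to PBE0-D3(BJ)/def2-SVP//B3LYP-D3(BJ)/def2-SVP the barrier, counted from the reactant at its lowest located minimum, rises by 3.8 kcal/mol; both barriers are in electronic energy in the gas phase.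

Two levels remain, each with another functional and another basis set. What does each make of the same saddle point? The single point with M06-2X/6-311+G(d,p) returns a barrier of 34.5 kcal/mol at M06-2X/6-311+G(d,p)//B3LYP-D3(BJ)/def2-SVP in the gas phase, in electronic energy, above the reactant at its lowest located minimum. The two minima are separated there by a -18.6 kcal/mol reaction energy at M06-2X/6-311+G(d,p)//B3LYP-D3(BJ)/def2-SVP in the gas phase, in electronic energy, between the reactant and the product, each at its lowest located minimum. From B3LYP-D3(BJ)/def2-SVP to M06-2X/6-311+G(d,p)//B3LYP-D3(BJ)/def2-SVP the barrier, counted from the reactant at its lowest located minimum, rises by 7.0 kcal/mol; both barriers are in electronic energy in the gas phase. The single point with ωB97M-V/def2-TZVP returns a barrier of 33.5 kcal/mol at ωB97M-V/def2-TZVP//B3LYP-D3(BJ)/def2-SVP in the gas phase, in electronic energy, above the reactant at its lowest located minimum. Between the two minima it places a -18.6 kcal/mol reaction energy at ωB97M-V/def2-TZVP//B3LYP-D3(BJ)/def2-SVP in the gas phase, in electronic energy, between the reactant and the product, each at its lowest located minimum. From B3LYP-D3(BJ)/def2-SVP to ωB97M-V/def2-TZVP//B3LYP-D3(BJ)/def2-SVP the barrier, counted from the reactant at its lowest located minimum, rises by 6.0 kcal/mol; both barriers are in electronic energy in the gas phase.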